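Look at this reaction with me, `O=C1C=C(F)C(=O)[CH:9]=[CH:1]1.C[C:5](=[O:6])[O:4][OH:3]>>O=C1C=C(F)C(=O)[C@@H:9]2[C@H:1]1[O:3]2.C[C:5]([OH:6])=[O:4]`, and begin with the bonds that have to be made and broken. Which ones form? C1-O3, C9-O3 and H3-O6. Which ones break? O3-H3 and O3-O4. That makes three new bonds and two lost ones, all in the same step, and you can read every one of them off the two sides of the arrow.

Now take the partners one at a time. The ring partner, `O=C1[CH:1]=[CH:9]C(=O)C(F)=C1`, is a quinone: a ring of six carbons with two carbonyl groups at opposite ring positions. Fluorine stands on one of its two ring double bonds. The other one, C1-C9, carries a hydrogen on each carbon, and each of those carbons is joined to a carbonyl carbon.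

The other partner, `C[C:5](=[O:6])[O:4][OH:3]`, is peracetic acid. Follow its chain from the methyl group: C5 bears the double-bonded O6 and the single-bonded O4, O4 is joined to O3, and O3 carries H3.

What becomes of O3? It gives up its bonds to O4 and H3 and takes up bonds to C1 and C9, and C1-C9 drops to a single bond. The product `O=C1C(F)=CC(=O)[C@@H]2O[C@H]12` keeps the fluorine-bearing double bond and both carbonyl groups, and carries a new three-membered ring of two carbons and one oxygen.

And the acid partner? H3 ends up on O6, the former carbonyl oxygen, as H3-O6 forms. C5-O6 drops to a single bond and O4-C5 rises to a double bond, which gives acetic acid, `CC(=O)O`. The count closes: one oxygen atom has passed from the acid partner to the ring, and the hydrogen has stayed within the acid partner.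

How high is the barrier for this one step?

No structure was relaxed in a solvent: each number there rests on single points at the gas-phase geometries and is set against the gas phase; energies are electronic, at B3LYP-D3(BJ)/def2-SVP, the barrier counted from the complex of the two partners; 0.5 kcal/mol or less counts as about the same. For this step, the calculation finds a barrier of 22.9 kcal/mol in the gas phase. With the conductor-like model, acetonitrile lowers the barrier by 1.0 kcal/mol; toluene lowers it by 0.5 kcal/mol: the second counts as about the same as in the gas phase. With SMD, acetonitrile lowers the barrier by 0.9 kcal/mol; toluene lowers it by 0.2 kcal/mol: the second counts as about the same as in the gas phase. Which of the two continuum models is used, the conductor-like one or SMD, moves the barrier by no more than 0.5 kcal/mol for either solvent. Charges are IAO charges. The named atoms are C1 and C9 of the ring double bond and C5, O3, O4, O6 and H3 of the acid partner; at them C1-O3, C9-O3 and H3-O6 form, O3-H3 and O3-O4 break, C1-C9 and C5-O6 drop to single bonds, and O4-C5 rises to a double bond. Signs aside, the named atoms bear about as much charge at the transition state as at the reactant end of the path. In every 100 steps computed alike whose named atoms bear about as much charge, signs aside, at the transition state, acetonitrile in the conductor-like model lowers the barrier in 48, raises it in 17 and leaves it about the same in 35: this step belongs to the 48 with the lower barrier; in SMD acetonitrile lowers this step's barrier.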